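`CC[CH:1]=[C:2]=O.FC=[C:7]=[O:6]`

An ethyl group and one hydrogen on C1, a fluorine and one hydrogen on the carbon next to C7, and C2 and C7 each the middle atom of a ketene unit: `CC[CH:1]=[C:2]=O.FC=[C:7]=[O:6]>>CC[C@H:1]1[C:2](=O)[O:6]/[C:7]1=C\F`. The step drawn here, read from left to right, is a [2+2] cycloaddition of two ketenes to a 4-alkylidene beta-lactone (the diketene type).

The ethyl-bearing molecule is a four-carbon ketene: the ethyl group hangs on C1, C1 is double-bonded to C2, and C2 is double-bonded to an oxygen that has no label and stays out of the list of changes. The fluorine-bearing molecule is a two-carbon ketene: the carbon with the fluorine is double-bonded to C7, and C7 is double-bonded to O6. Each molecule offers one of its two adjacent double bonds: C1-C2 in the ethyl ketene, C7-O6 in the fluoro ketene. The pairing is worth noting down. C1, the substituted end of its ketene, meets C7, the middle atom of the other ketene. C2, the middle atom of its ketene, meets O6, the terminal oxygen of the other one.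

Two bonds form: C1-C7 joins the molecules carbon to carbon, and C2-O6 joins them carbon to oxygen. C1-C2 drops to a single bond, and C7-O6 drops to a single bond. The product has a new four-membered ring, running C1, C2, O6, C7 and back to C1. C1 now bears the ethyl group and its hydrogen as a drawn stereocentre. C2 keeps its oxygen as a ring carbonyl. O6 is the ring oxygen between C2 and C7. C7 keeps its double bond to the fluorine-bearing carbon, now outside the ring, with its geometry drawn.

Counted from the separated molecules; in this class two molecules meet at the saddle point; all at B3LYP-D3(BJ)/def2-SVP in the gas phase, the geometries and harmonic frequencies too. Added here is the change in zero-point energy, the energy that a molecule's vibrations keep even at absolute zero. A correction of +1.9 kcal/mol leads from 7.6 kcal/mol in electronic energy to 9.5 kcal/mol with zero-point energy. Over 272 counted reactions of the class: a median of +1.3 kcal/mol, +0.8 kcal/mol to +1.9 kcal/mol for four in five. Adding 1.3 kcal/mol to the electronic barrier of each of these reactions gave the one with zero-point energy to within 0.6 kcal/mol in at least four cases in five: the margin to keep. Here: 7.6 kcal/mol plus 1.3 kcal/mol makes 8.9 kcal/mol, against 9.5 kcal/mol computed: 0.6 kcal/mol apart, inside the margin.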